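What does this ylide do with a terminal alkyne, and how high is the barrier for it?

Start with the drawing, `C/[N+:1]([CH2-:4])=[CH:6]/C#N.CC(C)(C)[C:2]#[CH:3]>>CC(C)(C)[C:2]1=[CH:3][CH2:4][N:1](C)[C@@H:6]1C#N`, and look at the groups on the atoms that react. N1 carries a methyl group and is bonded to two further carbons. One of them is C4, a methylene end with the formal negative charge. The other is C6, joined to N1 by a double bond and bearing one hydrogen and a cyano group. N1 itself has the formal positive charge. So the three atoms C4, N1 and C6 make up an azomethine ylide, with a carbon at each end.

The other partner has a triple bond between C2 and C3. C2 bears the tert-butyl group, and C3 is the terminal carbon with its one hydrogen.

Now count what has to happen. Two carbon ends on one partner and two on the other can be paired in two ways as drawn. The product shown has the pairing that joins the carbon with the cyano group to the carbon with the tert-butyl group. In this step C6-C2 forms and C4-C3 forms, so a ring closes.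

Follow the atoms around that ring: N1, C4, C3, C2, C6, and back to N1. It is a five-membered ring. The product keeps one carbon-carbon double bond, C2-C3, with the tert-butyl group on C2 and a hydrogen on C3. N1 is now neutral and holds its methyl group, the two formal charges are gone, and the double bond to C6 is a single bond in the drawing. C6 has become a stereocentre, bearing the cyano group and a hydrogen, with one configuration drawn.

The question for the calculation is how high the barrier to this ring closure stands.

Energies are electronic, at B3LYP-D3(BJ)/def2-SVP; the barrier is counted from the complex of the two partners; each number in a solvent rests on single points at the gas-phase geometries and is set against the gas phase; 0.5 kcal/mol or less counts as about the same.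

For this ring closure the calculation gives a barrier of 8.1 kcal/mol in the gas phase.

The tert-butyl group on C2 and the cyano group on C6 stay as drawn through this step.

With the conductor-like model, acetonitrile raises the barrier by 1.3 kcal/mol; toluene raises it by 0.7 kcal/mol.

With SMD, acetonitrile raises the barrier by 1.4 kcal/mol; toluene raises it by 0.8 kcal/mol.

For each solvent the two continuum models, the conductor-like one and SMD, give barriers within 0.5 kcal/mol of each other.

Charges are IAO charges.

The labelled atoms are N1, the nitrogen with the methyl group, C4, the methylene carbon, C6, the carbon with the cyano group, and C2 and C3, the two alkyne carbons; at them C6-C2 forms, C4-C3 forms, and C2-C3 goes from a triple to a double bond.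

The labelled atoms bear 0.13 e less charge, whatever its sign, at the transition state than at the reactant end of the path.

Of every 100 steps computed alike whose labelled atoms bear over 0.10 e less charge, signs aside, at the transition state, acetonitrile in the conductor-like model lowers the barrier in 31, leaves it about the same in 36 and raises it in 33: this step is one of the 33 with the higher barrier; in SMD acetonitrile raises this step's barrier.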